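`C/[C:8](CC#N)=[S+:2]\[O-:5].COC(=O)[CH:1]=[CH2:3]>>COC(=O)[C@H:1]1[O:5][S:2][C@:8](C)(CC#N)[CH2:3]1`

`C/[C:8](C1CC1)=[S+:2]\[O-:5].COC(=O)[CH:1]=[CH2:3]>>COC(=O)[C@@H:1]1[O:5][S:2][C@@:8](C)(C2CC2)[CH2:3]1`

Taken from left to right as drawn, the one reaction is a 1,3-dipolar cycloaddition of a sulfine (a thiocarbonyl oxide) to an alkene and so is the other.

Both the cyanomethyl member and the cyclopropyl member have the same alkene on the left-hand side, with a methoxycarbonyl group on C1 and a methylene end at C3, and each has a sulfine whose chain of atoms runs C8, S2, O5, with a methyl group on C8. As drawn, S2 bears a formal positive charge and O5 a formal negative charge. On the right-hand side of each reaction stands one neutral molecule with a saturated ring of five atoms: C1, O5, S2, C8 and C3, in that sequence around the ring, closed by the C3-C1 bond. Two bonds form in each reaction: C8-C3 joins the sulfine carbon to the methylene end of the alkene, and O5-C1 joins the sulfine oxygen to the carbon that bears the methoxycarbonyl group. C8-S2 drops to a single bond, and C3-C1 drops to a single bond. No bond is broken as drawn, and the formal charges are gone. The one group that changes is the other substituent on C8: cyanomethyl in the cyanomethyl member, cyclopropyl in the cyclopropyl member. On both sides it sits directly on C8, an atom whose bonds change; on the right-hand side C8 is a ring atom carrying this group and the methyl group.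

Which member has the lower, that is the more negative, reaction energy is said only for differences above 1.0 kcal/mol; only the level changes; the reaction energies stay electronic and in the gas phase; the structures of reactants and products were optimised once, at B3LYP-D3(BJ)/def2-SVP, and both levels use them; both reaction energies are defined alike: the difference between the separate, relaxed molecules of the two sides, with the left-hand side subtracted.

At M06-2X/def2-TZVP the reaction energy of the cyanomethyl member is -30.8 kcal/mol and that of the cyclopropyl member -29.2 kcal/mol; the two differ by 1.6 kcal/mol, with the cyanomethyl member the lower.

The cyanomethyl member has a reaction energy of -30.5 kcal/mol at ωB97M-V/def2-TZVP, the cyclopropyl member one of -29.3 kcal/mol, so that the cyanomethyl member lies 1.2 kcal/mol lower.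

The cyclopropyl member's reaction energy less the cyanomethyl member's equals the energy of an exchange on paper, in which the cyclopropyl member's reaction runs forwards and the cyanomethyl member's backwards.

From M06-2X/def2-TZVP to ωB97M-V/def2-TZVP, +0.3 kcal/mol is the shift of the cyanomethyl member's reaction energy and -0.1 kcal/mol that of the cyclopropyl member's; the difference was +1.6 kcal/mol and becomes +1.2 kcal/mol: a change of 0.4 kcal/mol.

The count for this class covers 480 pairs built from 376 reactions: signs aside, the median is 0.6 kcal/mol for a reaction energy's shift and 0.3 kcal/mol for a difference's change, and 0.7 kcal/mol bounds the change in eight pairs out of ten; ranking is possible at M06-2X/def2-TZVP for 354 pairs: at ωB97M-V/def2-TZVP the ranking comes out the same in 334, opposite in none, too close to call in 20; that count includes this pair.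

Looking ahead to the next pair of this class, carry the difference at M06-2X/def2-TZVP over unchanged; eight times out of ten the difference at ωB97M-V/def2-TZVP lies within 0.7 kcal/mol of that; in 334 of the 354 ranked pairs the lower member stays the same; one reaction energy alone shifts by 0.6 kcal/mol in the median, at least double the 0.3 kcal/mol of a difference; what is measured is the change of level, not the error of either level.

For this pair the rule is off by 0.4 kcal/mol, a miss within the 0.7 kcal/mol that covers eight pairs in ten; the cyanomethyl member stays the lower member, at M06-2X/def2-TZVP and at ωB97M-V/def2-TZVP.

How often such an estimate holds was counted on some computed cases of the class; for further cases it may hold less often.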